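`C[C@@H:5](c1ccoc1)[OH:7].FC[CH:1]=[O:3]`

Look first at what sits on the reacting atoms. C5 carries a methyl group, a furan ring, the hydroxyl oxygen O7 and the hydrogen H5. C1 is an aldehyde carbon, doubly bonded to O3, with a fluoromethyl group next to it. Here is the step as drawn: `C[C@@H:5](c1ccoc1)[OH:7].FC[CH:1]=[O:3]>>C[C:5](c1ccoc1)=[O:7].FC[CH2:1][OH:3]`. As drawn, from left to right, this step is an uncatalysed transfer of two hydrogens from an alcohol to a carbonyl group. What must change? The H5-C1 and H7-O3 bonds form, while the H5-C5 and O7-H7 bonds break. C5-O7 rises to a double bond, and C1-O3 drops to a single bond.

What would you expect from these structures? The forecaster reasoned that both hydrogens would move at once through one cyclic arrangement. Such a double transfer should be demanding with no metal or acid to polarise the carbonyl. The forecaster expected the fluoromethyl group and the furan ring to help somewhat, but it still thought the climb hard. The forecaster reasoned that a ketone carbonyl should be stronger than an aldehyde carbonyl. It expected conjugation with the furan ring to stabilise this ketone further. It thought the fluorinated aldehyde an unstable carbonyl, and it expected a clearly downhill step.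

So how high is the barrier? To fix the terms, unless something else is named, barriers are counted from the separated molecules and given in electronic energy, in the gas phase, at ωB97M-V/def2-TZVP//B3LYP-D3(BJ)/def2-SVP. The calculation gives a barrier of 22.2 kcal/mol at ωB97M-V/def2-TZVP//B3LYP-D3(BJ)/def2-SVP in the gas phase, in electronic energy, above the separated molecules. The blind forecast of 37.0 kcal/mol for the barrier in electronic energy above the separated molecules at ωB97M-V/def2-TZVP//B3LYP-D3(BJ)/def2-SVP in the gas phase came out 14.8 kcal/mol too high.

Counted from where, though? You have a second starting point, the complex that the two partners form. From this zero you get a barrier of 29.7 kcal/mol at ωB97M-V/def2-TZVP//B3LYP-D3(BJ)/def2-SVP in the gas phase, in electronic energy, above the complex of the two partners. Counted from the complex of the two partners the barrier in electronic energy at B3LYP-D3(BJ)/def2-SVP in the gas phase is 10.7 kcal/mol higher than counted from the separated molecules. One caution: in a basis of this size each partner borrows the other's basis functions once the two are close, which lowers the complex and the transition state by a few kcal/mol against the separated molecules (basis-set superposition).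

Now keep the geometries and change the method. What happens to the number? With the saddle point and the minima on both sides kept as optimised at B3LYP-D3(BJ)/def2-SVP, the barrier in electronic energy above the separated molecules in the gas phase comes to 12.0 kcal/mol at B3LYP-D3(BJ)/def2-SVP, 20.9 kcal/mol at M06-2X/def2-TZVP, 16.3 kcal/mol at ωB97X-D/def2-SVP, 21.1 kcal/mol at ωB97X-D/def2-TZVP and 22.2 kcal/mol at ωB97M-V/def2-TZVP. Take each comparison in turn. Set against B3LYP-D3(BJ)/def2-SVP, ωB97X-D/def2-SVP//B3LYP-D3(BJ)/def2-SVP raises the barrier, counted from the separated molecules, by 4.3 kcal/mol; both barriers are in electronic energy in the gas phase. For the second comparison, set against B3LYP-D3(BJ)/def2-SVP, ωB97X-D/def2-TZVP//B3LYP-D3(BJ)/def2-SVP raises the barrier, counted from the separated molecules, by 9.1 kcal/mol; both barriers are in electronic energy in the gas phase. For the third, set against B3LYP-D3(BJ)/def2-SVP, M06-2X/def2-TZVP//B3LYP-D3(BJ)/def2-SVP raises the barrier, counted from the separated molecules, by 8.9 kcal/mol; both barriers are in electronic energy in the gas phase.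

And the medium? Start with two continuum models of one solvent. At B3LYP-D3(BJ)/def2-SVP, in electronic energy, a conductor-like polarizable continuum model of toluene in place of the gas phase raises the barrier, counted from the separated molecules, by 1.4 kcal/mol. At B3LYP-D3(BJ)/def2-SVP, in electronic energy, the SMD (solvation model based on density) continuum model of toluene in place of the gas phase raises the barrier, counted from the separated molecules, by 1.1 kcal/mol. Then you swap the solvent. At B3LYP-D3(BJ)/def2-SVP, in electronic energy, a conductor-like polarizable continuum model of acetonitrile in place of the gas phase raises the barrier, counted from the separated molecules, by 2.4 kcal/mol. At B3LYP-D3(BJ)/def2-SVP, in electronic energy, the SMD (solvation model based on density) continuum model of acetonitrile in place of the gas phase raises the barrier, counted from the separated molecules, by 1.8 kcal/mol.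

Where does the step lead? The path closes with a reaction energy of -8.3 kcal/mol at ωB97M-V/def2-TZVP//B3LYP-D3(BJ)/def2-SVP in the gas phase, in electronic energy, between the minima at the two ends of the path. The geometry's own method has a reaction energy of -9.4 kcal/mol at B3LYP-D3(BJ)/def2-SVP in the gas phase, in electronic energy, between the minima at the two ends of the path. The other zero gives a reaction energy of -10.9 kcal/mol at ωB97M-V/def2-TZVP//B3LYP-D3(BJ)/def2-SVP in the gas phase, in electronic energy, between the separate, relaxed molecules of the two sides. The blind forecast of -7.0 kcal/mol for the reaction energy in electronic energy between the separate, relaxed molecules of the two sides at ωB97M-V/def2-TZVP//B3LYP-D3(BJ)/def2-SVP in the gas phase came out 3.9 kcal/mol too high.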